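`C[C:10]1=[C:5](C(F)(F)F)[C@@:7]2(Cl)[C:2](=O)[O:6][C@@H:8]1[CH:11]=[CH:3]2`

Start with the two carbons where everything happens. C7 carries the chlorine and is bonded to C5, which holds the trifluoromethyl group. C8 carries a hydrogen and is bonded to C10, which holds the methyl group. The carbonyl carbon C2 and the ring oxygen O6 link C7 and C8 as an ester bridge, and two carbon-carbon double bonds, C5-C10 and C3-C11, link the same two carbons by the other routes.

As drawn, the reaction runs `C[C:10]1=[C:5](C(F)(F)F)[C@@:7]2(Cl)[C:2](=O)[O:6][C@@H:8]1[CH:11]=[CH:3]2>>O=[C:2]=[O:6].C[c:10]1[cH:8][cH:11][cH:3][c:7](Cl)[c:5]1C(F)(F)F`. As drawn, from left to right, this step is a retro-Diels-Alder loss of carbon dioxide from the bicyclic adduct of a 2-pyrone and an alkyne. Two bonds break, C7-C2 and C8-O6, and the ester bridge leaves as carbon dioxide. The remaining carbons end up in a benzene ring with methyl, trifluoromethyl and chlorine on three neighbouring carbons.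

For anyone planning to use this step, the barrier is the number that gets asked for. How high is it? Which kind of energy does that figure count, and how far does it move when thermal terms go on? How far does it move when the same structures are rescored with another method?

A word on the bookkeeping: what follows is electronic energy at ωB97M-V/def2-TZVP on geometries from B3LYP-D3(BJ)/def2-SVP in the gas phase wherever nothing else is named, with each barrier counted from the reactant at its lowest located minimum. On that footing the step has a 21.4 kcal/mol barrier in electronic energy above the reactant at its lowest located minimum at ωB97M-V/def2-TZVP//B3LYP-D3(BJ)/def2-SVP in the gas phase.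

Now the same saddle point and the same minima, with other kinds of energy. Zero-point energy is the vibrational energy that every molecule keeps even at absolute zero. With that term included, the step shows a 19.6 kcal/mol barrier in electronic energy with zero-point energy above the reactant at its lowest located minimum at ωB97M-V/def2-TZVP//B3LYP-D3(BJ)/def2-SVP in the gas phase. Enthalpy brings a 19.8 kcal/mol barrier in enthalpy above the reactant at its lowest located minimum at ωB97M-V/def2-TZVP//B3LYP-D3(BJ)/def2-SVP in the gas phase. Free energy brings a 19.3 kcal/mol barrier in free energy (harmonic, 1 atm) above the reactant at its lowest located minimum at ωB97M-V/def2-TZVP//B3LYP-D3(BJ)/def2-SVP in the gas phase. The low modes can be handled another way, and that gives a 19.4 kcal/mol barrier in free energy (low modes after Grimme, 1 atm) above the reactant at its lowest located minimum at ωB97M-V/def2-TZVP//B3LYP-D3(BJ)/def2-SVP in the gas phase. Moving the standard state gives a 19.3 kcal/mol barrier in free energy (harmonic, 1 M) above the reactant at its lowest located minimum at ωB97M-V/def2-TZVP//B3LYP-D3(BJ)/def2-SVP in the gas phase and a 19.4 kcal/mol barrier in free energy (low modes after Grimme, 1 M) above the reactant at its lowest located minimum at ωB97M-V/def2-TZVP//B3LYP-D3(BJ)/def2-SVP in the gas phase.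

Next, keep the structures and change the method. With the saddle point and the minima on both sides kept as optimised at B3LYP-D3(BJ)/def2-SVP, the barrier in electronic energy above the reactant at its lowest located minimum in the gas phase comes to 16.4 kcal/mol at B3LYP-D3(BJ)/def2-SVP, 15.0 kcal/mol at B3LYP-D3(BJ)/def2-TZVP, 21.2 kcal/mol at M06-2X/6-311+G(d,p), 22.0 kcal/mol at M06-2X/6-31G(d) and 21.4 kcal/mol at ωB97M-V/def2-TZVP. Read one at a time, in electronic energy in the gas phase, the change from B3LYP-D3(BJ)/def2-SVP to B3LYP-D3(BJ)/def2-TZVP//B3LYP-D3(BJ)/def2-SVP lowers the barrier, counted from the reactant at its lowest located minimum, by 1.4 kcal/mol. A switch of functional brings a shift too: in electronic energy in the gas phase, the change from B3LYP-D3(BJ)/def2-SVP to M06-2X/6-311+G(d,p)//B3LYP-D3(BJ)/def2-SVP raises the barrier, counted from the reactant at its lowest located minimum, by 4.8 kcal/mol. Beside it, in electronic energy in the gas phase, the change from B3LYP-D3(BJ)/def2-SVP to M06-2X/6-31G(d)//B3LYP-D3(BJ)/def2-SVP raises the barrier, counted from the reactant at its lowest located minimum, by 5.6 kcal/mol.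

All of this concerns the climb. Carbon dioxide and the new benzene ring stand at the end of the path. The path has a reaction energy in electronic energy between the minima at the two ends of the path at B3LYP-D3(BJ)/def2-SVP in the gas phase that comes to -54.4 kcal/mol. The step shows a reaction energy in electronic energy between the minima at the two ends of the path at ωB97M-V/def2-TZVP//B3LYP-D3(BJ)/def2-SVP in the gas phase that comes to -48.8 kcal/mol.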